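`[H]/N=[CH:1]\[CH2:5][CH:4](N)[NH2:7]`

The bonds of this step change in a ring of four atoms, C1, C5, C4 and N7, at the saddle point of the reaction `[H]/N=[CH:1]\[CH2:5][CH:4](N)[NH2:7]>>N[CH:4]=[CH2:5].[H]/N=[CH:1]\[NH2:7]`.

What must change? C4 bears two amino groups, and one of them holds N7. C1 carries the double bond to nitrogen and is joined to C5. N7-C1 is the new bond. C5-C1 breaks, C4-N7 breaks, and C4-C5 rises to a double bond. One molecule goes in, and two come out: `C=CN` and `[H]/N=C\N`.

Where do the structures come from? The saddle point and the minima on both sides were optimised at B3LYP-D3(BJ)/def2-SVP, in the gas phase. Every other level here is a single point on those geometries.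

Two questions stay open. How high is the barrier at each level, and how far does its number differ from one level to the next?

Start with the level of the optimisation. For the energies, energies are given in electronic energy at B3LYP-D3(BJ)/def2-SVP in the gas phase, unless something else is named, and a barrier is counted from the minimum at the reactant end of the path. The calculation gives this step a 61.7 kcal/mol barrier in electronic energy above the minimum at the reactant end of the path at B3LYP-D3(BJ)/def2-SVP in the gas phase. Beside it stands a reaction energy of 1.1 kcal/mol in electronic energy between the minima at the two ends of the path at B3LYP-D3(BJ)/def2-SVP in the gas phase.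

What does the next level give, with the basis set unchanged?

On the same geometries, the step has a 62.1 kcal/mol barrier in electronic energy above the minimum at the reactant end of the path at B3LYP/def2-SVP//B3LYP-D3(BJ)/def2-SVP in the gas phase. The two ends of the step then stand apart by a reaction energy of 0.4 kcal/mol in electronic energy between the minima at the two ends of the path at B3LYP/def2-SVP//B3LYP-D3(BJ)/def2-SVP in the gas phase. In electronic energy in the gas phase, the change from B3LYP-D3(BJ)/def2-SVP to B3LYP/def2-SVP//B3LYP-D3(BJ)/def2-SVP moves the barrier, counted from the minimum at the reactant end of the path, by 0.3 kcal/mol, which counts as about the same.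

What remains is a level with another functional and another basis set. What do the barrier and the reaction energy come to there?

On those geometries, the step now shows a 66.0 kcal/mol barrier in electronic energy above the minimum at the reactant end of the path at M06-2X/def2-TZVP//B3LYP-D3(BJ)/def2-SVP in the gas phase. For the two ends of the step there is a reaction energy of 4.6 kcal/mol in electronic energy between the minima at the two ends of the path at M06-2X/def2-TZVP//B3LYP-D3(BJ)/def2-SVP in the gas phase. In electronic energy in the gas phase, the change from B3LYP-D3(BJ)/def2-SVP to M06-2X/def2-TZVP//B3LYP-D3(BJ)/def2-SVP raises the barrier, counted from the minimum at the reactant end of the path, by 4.3 kcal/mol.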